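Groups around the reacting atoms first, read off `[CH:3]1C(N([C@H]1c1ccco1)c1ccccc1)=O.[CH2:5]=[CH:8]C#N>>C1(N(c2ccccc2)[C@H]([C@@H:3]1[CH2:5][CH:8]C#N)c1ccco1)=O`. The substrate has a four-membered lactam ring with a phenyl group on its nitrogen. C3 is a ring carbon: one neighbour is the carbonyl carbon, and the other is the ring carbon that bears the furan ring. In the acrylonitrile, C5 is the unsubstituted terminal carbon and C8 bears the cyano group. C3-C5 forms, and C5-C8 turns into a single bond.

The change drawn is an attack of a carbon radical on an alkene that bears an acceptor group.

The forecaster reasoned that a sigma bond gained for a pi bond should make the step clearly exothermic. It also expected the new radical on C8 to be delocalised into the nitrile. The forecaster concluded that the transition state should be early, with a long forming bond. The forecaster judged that the small ring would limit delocalisation at C3, which would make this radical reactive. It expected weak polar help, since a mildly electrophilic radical would be meeting an electron-poor alkene. The forecaster assumed that soft modes tightening at the transition state would add to the free energy barrier.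

Now the geometry. The optimised transition state has C3-C5 of length 2.30 Å in the transition state. The forecast of 2.28 Å for C3-C5 lay 0.02 Å too short. The optimised structures also show C3-C5 at 1.52 Å at the path's end. The alkene bond comes out with C5-C8 measuring 1.33 Å in the path's first minimum, C5-C8 at 1.35 Å at the saddle point and C5-C8 at 1.49 Å in the path's last minimum.

Next, how high. The scale is gas-phase free energy (298 K, 1 atm, Grimme's treatment of low modes), from the partners' complex. A neural network potential named OrbMol v2 produced both energies and geometries. The calculation puts this step at a barrier of 10.0 kcal/mol. The blind forecast of 9.0 kcal/mol for the barrier came out 1.0 kcal/mol too low. For the step as a whole, there is a -24.2 kcal/mol reaction energy from the first minimum to the last. One conformer and arrangement of the partners was followed, and a lower one is not ruled out. The potential aims to copy ωB97M-V/def2-TZVPD.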